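What can be said from the drawings alone? The dimethoxymethyl member is `COC(OC)[C@:1]12[CH:6]=[CH:9][C@H:10]([CH:5]=[CH:2]1)[CH2:11][CH2:3]2` and the 2-furyl member is `c1coc([C@:1]23[CH:2]=[CH:5][C@H:10]([CH:9]=[CH:6]2)[CH2:11][CH2:3]3)c1`. Both carry their group on C1, a bridgehead, and nothing else separates the two. C1 is itself a reacting atom. C1-C3 breaks and C10-C11 breaks in the same step. The full change for the dimethoxymethyl member is `COC(OC)[C@:1]12[CH:6]=[CH:9][C@H:10]([CH:5]=[CH:2]1)[CH2:11][CH2:3]2>>COC(OC)[c:1]1[cH:6][cH:9][cH:10][cH:5][cH:2]1.[CH2:11]=[CH2:3]`. The product side is ethylene and a benzene ring with the group still on it. What touches C1 is the saturated acetal carbon of the dimethoxymethyl group in the one member and a ring carbon of the 2-furyl group in the other.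

What would that change do? The forecaster reasoned that C1 would flatten as C1-C3 lengthened. It reasoned that the 2-furyl group could then begin to overlap with the forming benzene ring. The forecaster judged that the acetal carbon of the dimethoxymethyl group would have no pi system to share. The forecaster expected the 2-furyl member to have the lower barrier, and it expected the gap to reflect an overlap only partly present at the transition state. Unless something else is named, an energy here is an electronic energy at ωB97M-V/def2-TZVP on geometries from B3LYP-D3(BJ)/def2-SVP in the gas phase, and a barrier is counted from the reactant at its lowest located minimum. The blind forecast that the 2-furyl member would have the lower barrier holds: the barrier in electronic energy above the reactant at its lowest located minimum at ωB97M-V/def2-TZVP//B3LYP-D3(BJ)/def2-SVP in the gas phase for the 2-furyl member, 32.6 kcal/mol, is lower than that for the dimethoxymethyl member, 34.8 kcal/mol. On the size of the gap, the blind forecast of 1.5 kcal/mol for the gap by which the 2-furyl member would lie below the other, both barriers taken in electronic energy above the reactant at its lowest located minimum at ωB97M-V/def2-TZVP//B3LYP-D3(BJ)/def2-SVP in the gas phase, came out 0.7 kcal/mol too small, which counts as a hit. Going from the 2-furyl group to the dimethoxymethyl group on C1, the barrier in electronic energy above the reactant at its lowest located minimum at ωB97M-V/def2-TZVP//B3LYP-D3(BJ)/def2-SVP in the gas phase of the dimethoxymethyl member lies 2.2 kcal/mol above that of the 2-furyl member.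

A barrier is one number, and a sceptic wants to see the transition state behind it. What has to be known there is how far the bonds have come and what charge the reacting carbons carry. The group stands on C1. The bond to ask about is C1-C3, then C10-C11. By bond order is meant the Wiberg bond order in the IAO basis, by charge the IAO charge, at B3LYP-D3(BJ)/def2-SVP. The two members are about the same in the share of its change in bond order that C1-C3 has made, the share of its change in bond order that C10-C11 has made, the charge on C1, the charge on C10, the charge on C11 and the charge on C3, all at the transition state. How evenly do the two bonds go in the dimethoxymethyl member? There, at the transition state of the dimethoxymethyl member, C1-C3 and C10-C11 are about equally far along. And where on the path does the saddle point stand? The transition state is central in both members.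

Where does each step end? The reaction energy in electronic energy between the separate, relaxed molecules of the two sides at ωB97M-V/def2-TZVP//B3LYP-D3(BJ)/def2-SVP in the gas phase for the 2-furyl member, -2.1 kcal/mol, is lower than that for the dimethoxymethyl member, 0.9 kcal/mol. One last check concerns the method behind the geometries, which offers a second look at the two barriers: the barrier in electronic energy above the reactant at its lowest located minimum at B3LYP-D3(BJ)/def2-SVP in the gas phase for the dimethoxymethyl member, 28.1 kcal/mol, is higher than that for the 2-furyl member, 24.7 kcal/mol.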